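Which groups sit on the reacting atoms in `C[C@H:5]([C:8](=O)O)[NH:3][NH2:1]>>[H]/[N:3]=[CH:5]\C.O=[C:8](O)[NH2:1]`? The single reactant is propanoic acid with a hydrazine group on its alpha carbon. That carbon is C5, a stereocentre bearing a methyl group, one hydrogen, the carboxylic acid carbon C8 and the nitrogen N3. N3 bears one hydrogen and the terminal nitrogen N1, which bears two hydrogens. C8 bears a carbonyl oxygen and a hydroxyl group. No atom carries a formal charge.

A class means here the same pattern of bonds that form, break or change their order, between the same elements; its members are steps of two public data sets, computed anew.

Which bonds change between these atoms? C5-C8 breaks, a carbon-carbon bond. N3-N1 breaks, a nitrogen-nitrogen bond. C8-N1 forms and joins the acid carbon to the terminal nitrogen. C5-N3 rises to a double bond. Two bonds break and one forms, so one molecule gives two. No hydrogen changes its atom in this step.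

Which atoms make up the ring of the step? At the saddle point the reacting atoms C5, N3, N1 and C8 form a ring of four atoms. Each side of that ring is one of the four bonds that change.

What is new in the products? One product is ethanimine, `[H]/[N:3]=[CH:5]\C`, whose new double bond links C5 and N3; the stereocentre at C5 is gone. The other is carbamic acid, `[NH2:1][C:8](=O)O`, whose new bond gives C8 the amino group of N1 alongside its carbonyl oxygen and hydroxyl group.

Gas phase, electronic energies, barriers from the minimum at the reactant end of the path; the geometries come from B3LYP-D3(BJ)/def2-SVP.

The barrier of this step: 73.8 kcal/mol at M06-2X/def2-TZVP; 71.5 kcal/mol at ωB97M-V/def2-TZVP; the move, -2.3 kcal/mol.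

Of its class 48 steps are computed alike: for them that move has a median of -1.0 kcal/mol, and eight of ten lie between -1.9 kcal/mol and 0.0 kcal/mol: this step lies under the lower end of that span.

For a next step of this class computed alike: add the class's median to the barrier at M06-2X/def2-TZVP and allow for 1.0 kcal/mol: in eight of ten or more of these steps the sum lay that near the barrier at ωB97M-V/def2-TZVP.

For this step the sum is 72.8 kcal/mol and the barrier at ωB97M-V/def2-TZVP 71.5 kcal/mol: 1.3 kcal/mol apart, outside the allowance; without the median added the miss is 2.3 kcal/mol; this step is itself among the 48 steps counted.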